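The reaction `O=[C:7]=[CH:2]Cl.O=[C:8]=[CH:3]C(F)(F)F>>O=[C:7]1[C@@H:2](Cl)[C:8](=O)[C@H:3]1C(F)(F)F` requires two new bonds, C2-C8 and C7-C3. The step drawn here, read from left to right, is a [2+2] cycloaddition of two ketenes to a cyclobutane-1,3-dione. One ketene, `O=[C:7]=[CH:2]Cl`, has its central carbon C7 bonded to oxygen and doubly bonded to C2, and C2 bears a chlorine atom and a hydrogen. The other ketene, `O=[C:8]=[CH:3]C(F)(F)F`, has its central carbon C8 bonded to oxygen and doubly bonded to C3, and C3 bears a trifluoromethyl group and a hydrogen. Each new bond joins the substituted end of one ketene to the central carbon of the other: C2 bonds to C8, and C3 bonds to C7. C2-C7 drops to a single bond. C3-C8 drops to a single bond. The product `O=[C:7]1[C@@H:2](Cl)[C:8](=O)[C@H:3]1C(F)(F)F` contains a new four-membered ring of carbon atoms, in which the carbonyl carbons C7 and C8 alternate with C2 and C3. C2 now bears chlorine and hydrogen between two carbonyl carbons, C3 bears the trifluoromethyl group and hydrogen between the same two, and both are drawn as stereocentres. Barriers from the separated molecules, in electronic energy, in the gas phase, on geometries optimised at B3LYP-D3(BJ)/def2-SVP. 17.9 kcal/mol at B3LYP/def2-SVP, 12.8 kcal/mol at B3LYP-D3(BJ)/def2-SVP: this step's barrier moves by -5.1 kcal/mol between the two. The moves of 51 steps computed alike in its class have the median -6.7 kcal/mol; the middle eight tenths reach from -7.9 kcal/mol to -5.1 kcal/mol: this step lies at the upper edge of that span. A next step of this class computed alike: its barrier at B3LYP/def2-SVP plus the class's median, give or take 1.6 kcal/mol, is what to expect at B3LYP-D3(BJ)/def2-SVP: it held in eight of ten or more of these steps. If nothing is added, this step's barrier at B3LYP/def2-SVP is 5.1 kcal/mol off the one at B3LYP-D3(BJ)/def2-SVP; the class's median added gives a sum of 11.2 kcal/mol, 1.6 kcal/mol away: within the allowance. This step does not belong to the 51 steps counted.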